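`CC[N+:5](=[CH2:7])[O-:2].N#CC[CH:6]=[CH2:9]>>CC[N:5]1[CH2:7][CH2:9][C@@H:6](CC#N)[O:2]1`

`C1CC1[N+:5](=[CH2:7])[O-:2].N#CC[CH:6]=[CH2:9]>>N#CC[C@H:6]1[O:2][N:5](C2CC2)[CH2:7][CH2:9]1`

The two reactions drawn here belong to one class: read from left to right, each is a 1,3-dipolar cycloaddition of a nitrone to an alkene.

The ethyl member and the cyclopropyl member use one and the same alkene, `[CH2:9]=[CH:6]CC#N`, whose double bond joins C6, which carries a cyanomethyl group, to the methylene end C9. The nitrone core is also common to both: the methylene carbon C7 is double-bonded to N5, and N5, with a formal positive charge, is bonded to O2, with a formal negative charge. In both reactions two bonds form, C7-C9 and O2-C6. C7-N5 drops to a single bond. C9-C6 drops to a single bond. The cyano group stands outside the reacting atoms.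

The one group that differs is the substituent on N5: an ethyl group in `[CH2:7]=[N+:5]([O-:2])CC`, and a cyclopropyl group, a ring of three carbons, in `[CH2:7]=[N+:5]([O-:2])C1CC1`. N5 forms no new bond, but it is directly bonded to C7 and O2, the two nitrone atoms at which new bonds form. Each product contains a saturated five-membered ring of O2, N5, C7, C9 and C6, with the cyanomethyl group on C6. The ethyl group stays on N5 in `CC[N:5]1[CH2:7][CH2:9][C@@H:6](CC#N)[O:2]1`, and the cyclopropyl group stays on N5 in `N#CC[C@@H]1CCN(C2CC2)O1`.

Gaps of 1.0 kcal/mol or less are left uncalled; the level B3LYP-D3(BJ)/def2-SVP and the gas phase hold for every barrier here; the two barriers have one kind of zero: the separated molecules; both kinds of energy rest on the geometries computed at B3LYP-D3(BJ)/def2-SVP, and the harmonic frequencies are computed there too; 298.15 K and 1 atm, ideal gas, are the conditions of the free energies; two freely moving molecules have become one body at the saddle point, which trades translation and rotation for vibration, and the free energy counts this trade where the electronic energy does not.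

For the ethyl member the barrier in electronic energy is 5.7 kcal/mol, for the cyclopropyl member it is 8.6 kcal/mol; the ethyl member's is the lower by 2.9 kcal/mol.

The ethyl member's barrier stands at 19.9 kcal/mol and the cyclopropyl member's at 23.0 kcal/mol in free energy: the ethyl member has the lower one, by 3.1 kcal/mol.

The change from electronic energy to free energy moves the ethyl member's barrier by +14.2 kcal/mol and the cyclopropyl member's by +14.4 kcal/mol; the cyclopropyl member's barrier less the ethyl member's makes a gap of +2.9 kcal/mol before the change and of +3.1 kcal/mol after, a move of 0.2 kcal/mol.

For the 161 pairs counted in this class, which 208 reactions make up, the median size of a barrier's move is 14.5 kcal/mol, that of a gap's move 0.5 kcal/mol; 0.8 kcal/mol or less holds for eight of ten gaps; of the 97 pairs whose gap is called in electronic energy, the order is kept in free energy by 80, turned round by none and too close to call for 17; this pair is one of those counted.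

As for a further pair of this class, what the gap is in electronic energy serves as the estimate in free energy, and 0.8 kcal/mol is what eight of ten keep within; the barriers themselves move at least twice as far: 14.5 kcal/mol in the median against 0.5 kcal/mol; none of these numbers says how accurate the harmonic treatment is.

Worked on this pair: a move of 0.2 kcal/mol, within the 0.8 kcal/mol that eight of ten keep; the ethyl member has the lower barrier in electronic energy and in free energy alike: the order holds.

How often such an estimate holds was counted on some computed cases of the class; for further cases it may hold less often.

The members are compared by their endo transition states, and the exo ones are left out.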